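A: The step as drawn is `c1c[c:8]c(N(C=O)C[CH:2]=[CH2:5])c(C(=O)Nc2nn[nH]n2)c1>>C(=O)N1c2[c:8](cccc2C(Nc2nn[nH]n2)=O)[CH2:5][CH:2]C1`. C8 is the radical carbon of the benzene ring, next to the ring carbon that bears the nitrogen. That nitrogen carries a formyl group and the allyl group, whose inner carbon is C2 and whose terminal methylene is C5.

B: Which bonds have to change?

A: C5-C8 forms, and C5-C2 becomes single. As drawn, the step is an attack of an aryl radical on an allyl group that closes a six-membered ring.

B: What did the forecaster make of these structures?

A: The forecaster reasoned that an aryl radical with an undelocalised unpaired electron should be very reactive. It reasoned that turning a pi bond into a sigma bond should be strongly exothermic, so the transition state should be early with a long forming bond. The forecaster expected attack at a terminal methylene to be intrinsically easy. It thought freezing the allyl rotors should add an entropy cost to the free energy.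

B: How long are the two bonds at the transition state?

A: The optimised structure shows a C5-C8 length of 2.33 Å at the saddle, beside C5-C2 at 1.34 Å in the transition state. For the first of those distances, the forecast of 2.30 Å for C5-C8 proved 0.03 Å too short.

B: What are the values for C5-C2 on either side?

A: For comparison, the calculation returns a C5-C2 distance of 1.32 Å in the path's first minimum and C5-C2 at 1.49 Å at the product end.

B: What is the barrier?

A: For the energies, values are gas-phase free energy (low modes treated after Grimme, 298 K, 1 atm), measured from the starting minimum. Behind both geometries and energies stands the neural network potential OrbMol v2. The calculation yields a 5.2 kcal/mol barrier. The blind forecast of 9.5 kcal/mol for the barrier came out 4.3 kcal/mol too high. The path began from one initial conformer.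

B: And the energy of the whole step?

A: This step has a reaction energy that comes to -38.2 kcal/mol from one end of the path to the other. The potential mimics ωB97M-V in def2-TZVPD.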